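The forecaster thought first of a vinyl group handed from one carbon to another. I write down what I can read myself. The reactants are `C[C:3](N)=[O:6]` and `C=[CH:7][CH:5](N)[OH:9]`. The products are `N[CH:5]=[O:9]` and `C=[CH:7][C:3](C)(N)[OH:6]`. C7 is the inner carbon of the vinyl group. In the reactant it is bonded to C5. In the product it is bonded to C3. So C5-C7 breaks and C7-C3 forms. H9 sits on O9 in the reactant and on O6 in the product. So O9-H9 breaks and H9-O6 forms. I count the reacting atoms: C5, C7, C3, O6, H9, O9. They close a ring of six atoms at the transition state. Good. That is the skeleton.

Now the forecast, item by item. The forecaster reasoned that the two sides would lie close in energy, since one amide carbonyl group is used up while another is made. It reasoned that one vinyl-bearing amino alcohol is merely traded for another. From that balance it expected a central transition state.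

On the barrier, the forecaster expected a costly step. It argued that an unactivated carbon-carbon bond has to break. It pictured C7 bridging two carbons with partial carbanion character. It judged the amide carbonyl to be a poor target for attack, because the nitrogen would feed electron density into it. The forecaster thought that some help would come from the amino group on C5 and from the vinyl pi system. It also thought that a contact between the hydroxyl hydrogen and O6 would help. Even so, it expected the barrier to stay costly.

On the proton, the forecaster reasoned that transfer between two oxygens should be easy and should adapt to the heavy atoms. It thought that O9 would become less basic as C5 turned carbonyl-like, and that O6 would become alkoxide-like. It argued that protonating O6 would activate C3. So it expected H9 to be roughly shared, and it guessed a position somewhat closer to O6 than to O9.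

That is all of the forecast that I carry on. I turn to the calculation.

Bond orders (Wiberg, IAO basis) and IAO charges are ours, at B3LYP-D3(BJ)/def2-SVP on the geometries of the RGD1 data set. The saddle point and the energies are that set's own: electronic energies at B3LYP-D3/TZVP in the gas phase, each side as the set optimised it, each molecule on its own. The set assigned the saddle point to this reaction with a trained classifier, and it reports no path followed from it at a DFT level.

I take the heavy atoms at the saddle point to begin with. The optimised structure has a C7-C3 distance of 2.03 Å at the transition state and a C5-C7 distance of 2.08 Å. In bond orders, I find C7-C3 with a bond order of 0.46 and C5-C7 with a bond order of 0.40. C7 hangs between its two carbon partners there.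

Next the proton. Toward its new oxygen, the saddle point shows an H9-O6 distance of 1.34 Å. On that length, the forecast of 1.15 Å for H9-O6 was 0.19 Å too short. Toward its old oxygen, I read an O9-H9 distance of 1.09 Å. The forecast of 1.28 Å for O9-H9 was 0.19 Å too long. The bond orders of the two bonds to H9 come next: H9-O6 with a bond order of 0.31 and O9-H9 with a bond order of 0.55.

The two carbon-oxygen bonds of the ring belong here as well. The computed values are C5-O9 with a bond order of 1.26 and C3-O6 with a bond order of 1.34.

How far has each bond come? For the carbon pair: C7-C3 has made 47% of its change in bond order, and C5-C7 has made 59% of its change in bond order. For the proton pair: H9-O6 has made 36% of its change in bond order, and O9-H9 has made 36% of its change in bond order. Setting carbon against proton, at the transition state, C5-C7 is further along than H9-O6. Likewise, at the transition state, O9-H9 is less advanced than C5-C7. Over the whole ring, the four forming and breaking bonds have made 45% of their change in bond order on average at the transition state. As to where the saddle point stands between the two sides, the blind forecast that the transition state would be central holds: this is a central transition state.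

The energies remain. Between reactants and products the calculation finds a 2.0 kcal/mol reaction energy. The way back has a 52.0 kcal/mol reverse barrier above the separate products. In the forward direction the step has a 54.0 kcal/mol barrier above the separate reactants. For this height, the blind forecast of 57.0 kcal/mol for the barrier was 3.0 kcal/mol too high.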